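`CO[CH:8]=[C:2]=O.CC(C)[CH:4]=[C:7]=O`

The bonds to settle, by label, are C8-C7, C2-C4, C8-C2 and C4-C7, all in `CO[CH:8]=[C:2]=O.CC(C)[CH:4]=[C:7]=O>>CO[C@@H:8]1[C:2](=O)[C@H:4](C(C)C)[C:7]1=O`. The step drawn here, read from left to right, is a [2+2] cycloaddition of two ketenes to a cyclobutane-1,3-dione. On the left stands methoxyketene. C8 is its terminal ketene carbon, carrying a hydrogen and the methoxy group, and it is double-bonded to C2, the central carbon, which is in turn double-bonded to its oxygen. Next to it stands isopropylketene: C4 carries a hydrogen and the isopropyl group and is double-bonded to C7, the central carbon with its own oxygen. On the right stands a single molecule, a four-membered carbon ring with two ketone groups. C8-C7 forms, joining the methoxy-bearing end of one ketene to the central carbon of the other. C2-C4 forms in the same step, joining the other central carbon to the isopropyl-bearing end. C8-C2 drops to a single bond, and C4-C7 drops to a single bond; neither is gone outright. C2 and C7 stand opposite each other in the ring as the two ketone carbons, and C8 and C4 are the other two ring atoms, each now with four single bonds and each a stereocentre as drawn. Both levels are run on one set of geometries, from B3LYP-D3(BJ)/def2-SVP; by reaction energy is meant the difference between the separate, relaxed molecules of the two sides; the comparison is of electronic energies in the gas phase. From B3LYP/def2-SVP to B3LYP-D3(BJ)/def2-SVP this step's reaction energy goes from -30.7 kcal/mol to -37.4 kcal/mol, a shift of -6.7 kcal/mol. Over 52 counted steps of this class, the shift has its median at -7.3 kcal/mol; -7.9 kcal/mol to -5.2 kcal/mol holds eight of ten; not among those counted, this step lies inside that span. For a further step of this class, the class's rule gives its reaction energy at B3LYP-D3(BJ)/def2-SVP as the one at B3LYP/def2-SVP less 7.3 kcal/mol; the margin is 2.1 kcal/mol, that span's farthest reach from its median; that margin is on the change of level alone. On this step: -30.7 kcal/mol less 7.3 kcal/mol gives -38.0 kcal/mol; at B3LYP-D3(BJ)/def2-SVP the calculation gives -37.4 kcal/mol; 0.6 kcal/mol apart, inside the margin.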